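Start with what the drawings alone can say. The sulfur-bearing partner `CC(C)/[CH:6]=[S+:3]/[O-:9]` carries an isopropyl group on C6 and has O9 on S3. The alkyne partner is `[CH:8]#[C:1]C` in one reaction and `[CH:8]#[C:1]c1ncco1` in the other. C8 carries hydrogen in both, and C1 carries the group that varies: methyl in the one, oxazol-2-yl in the other. C6-C1 forms and O9-C8 forms, closing a ring of five atoms: C6, S3, O9, C8 and C1. The varied group thus sits directly on a reacting atom.

What could be said in advance from these structures? The forecaster reasoned that a methyl group would offer no conjugation. It expected the oxazol-2-yl ring to pull down the alkyne's empty pi orbital and to spread developing electron density over the ring. The forecaster concluded that the oxazol-2-yl member would have the lower barrier, and it guessed a figure for the gap.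

The level is ωB97M-V/def2-TZVP//B3LYP-D3(BJ)/def2-SVP in the gas phase and the energies are given in electronic energy, unless something else is named; a barrier is counted from the separated molecules. On the ordering of the pair, the blind forecast that the oxazol-2-yl member would have the lower barrier holds: the barrier in electronic energy above the separated molecules at ωB97M-V/def2-TZVP//B3LYP-D3(BJ)/def2-SVP in the gas phase for the methyl member, 24.5 kcal/mol, is higher than that for the oxazol-2-yl member, 18.2 kcal/mol. The blind forecast of 2.5 kcal/mol for the gap by which the oxazol-2-yl member would lie below the other, both barriers taken in electronic energy above the separated molecules at ωB97M-V/def2-TZVP//B3LYP-D3(BJ)/def2-SVP in the gas phase, came out 3.8 kcal/mol too small.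

How wide is the gap itself? The barrier in electronic energy above the separated molecules at ωB97M-V/def2-TZVP//B3LYP-D3(BJ)/def2-SVP in the gas phase of the oxazol-2-yl member lies 6.3 kcal/mol below that of the methyl member.

What are the bonds doing at the saddle point? That needs a measure of its own. The bond orders are of Wiberg's kind, in the IAO basis, at B3LYP-D3(BJ)/def2-SVP. The group that was changed stands on C1. The bond to examine is then C6-C1. The share of its change in bond order that C6-C1 has made at the transition state of the oxazol-2-yl member, 27%, is smaller than that at the transition state of the methyl member, 33%. And the other forming bond, in the methyl member? At the transition state of the methyl member, C6-C1 and O9-C8 are about equally far along.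

For O9-C8 and for the evenness of the two forming bonds, a sceptic wants both members side by side. The two members are about the same in the mean share of their change in bond order that the two forming bonds have made, the share of its change in bond order that O9-C8 has made and the synchronicity, all at the transition state.

Where do the saddle points stand on the path? The transition state is early in both members.

Then the end of the step: what does each member come to once the ring has closed? The reaction energy in electronic energy between the separate, relaxed molecules of the two sides at ωB97M-V/def2-TZVP//B3LYP-D3(BJ)/def2-SVP in the gas phase for the methyl member, -50.9 kcal/mol, is higher than that for the oxazol-2-yl member, -59.9 kcal/mol.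

Does the effect depend on the energy method? One check remains, the geometry's own level. The barrier in electronic energy above the separated molecules at B3LYP-D3(BJ)/def2-SVP in the gas phase for the methyl member, 13.8 kcal/mol, is higher than that for the oxazol-2-yl member, 6.7 kcal/mol.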